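`C[N:9]([CH:4]=O)[C:7](=O)[NH2:1]`

Both reactants carry the same skeleton. A central nitrogen, N9, bears a methyl group, an acyl carbon C4 and a urea-type carbonyl carbon C7, and C7 in turn holds the terminal amino nitrogen N1. The hydrogen member is `C[N:9]([CH:4]=O)[C:7]([NH2:1])=O` and the methyl member is `C[C:4](=O)[N:9](C)[C:7]([NH2:1])=O`. As drawn, N1-C4 forms, N9-C4 breaks and C7-N1 breaks, and the four reacting atoms make up a ring of four at the transition state. The products are `CN=C=O` and a primary amide, `[NH2:1][CH:4]=O` or `C[C:4]([NH2:1])=O`. The group that varies sits directly on C4, an atom that takes on one bond and gives up another.

From the structures alone, the forecaster reasoned that the approach of N1 to C4 would be the decisive event. It reasoned that a formyl carbon without a donating substituent should accept the incoming nitrogen more willingly. A methyl group on C4 was expected to blunt that carbon's electrophilicity and to take up room in the four-membered arrangement. The forecaster argued that the methyl group should also stabilise the starting material relative to the transition state. The forecaster concluded that the hydrogen member would pass more easily, and that the difference would stay small.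

For the energies, barriers are counted from the minimum at the reactant end of the path; unless something else is named they are given in electronic energy, in the gas phase, at ωB97M-V/def2-TZVP//B3LYP-D3(BJ)/def2-SVP. On the order of the two members: the blind forecast that the hydrogen member would have the lower barrier does not hold: the barrier in electronic energy above the minimum at the reactant end of the path at ωB97M-V/def2-TZVP//B3LYP-D3(BJ)/def2-SVP in the gas phase for the methyl member, 52.9 kcal/mol, is lower than that for the hydrogen member, 55.5 kcal/mol. The calculation gives the difference directly: the barrier in electronic energy above the minimum at the reactant end of the path at ωB97M-V/def2-TZVP//B3LYP-D3(BJ)/def2-SVP in the gas phase of the methyl member lies 2.6 kcal/mol below that of the hydrogen member. On its size: the blind forecast of 3.0 kcal/mol for the gap by which the hydrogen member would lie below the other, both barriers taken in electronic energy above the minimum at the reactant end of the path at ωB97M-V/def2-TZVP//B3LYP-D3(BJ)/def2-SVP in the gas phase, came out 5.6 kcal/mol too large.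

The transition states can then be inspected bond by bond; bond orders are Wiberg bond orders in the IAO basis and charges are IAO charges, at B3LYP-D3(BJ)/def2-SVP. The substituent stands on C4, and the bond that this atom takes on comes up at once: the share of its change in bond order that N1-C4 has made at the transition state of the hydrogen member, 62%, and the share of its change in bond order that C4-N1 has made at the transition state of the methyl member, 59%, are about the same. For the bond that C4 gives up, the share of its change in bond order that N9-C4 has made at the transition state of the hydrogen member, 70%, and that at the transition state of the methyl member, 69%, are about the same. For the remaining bond, away from C4, the share of its change in bond order that C7-N1 has made at the transition state of the hydrogen member, 45%, and that at the transition state of the methyl member, 42%, are about the same. Within each member, at the transition state of the hydrogen member, N9-C4 is further along than C7-N1, and at the transition state of the methyl member, N9-C4 is further along than C7-N1. As to position along the path, the transition state is central in both members.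

The charges on the four ring atoms come next. At the substituted carbon, the charge on C4 at the transition state of the methyl member, 0.46 e, is more positive than that at the transition state of the hydrogen member, 0.33 e. On the two nitrogen atoms, the charge on N9 at the transition state of the hydrogen member, -0.36 e, and that at the transition state of the methyl member, -0.36 e, are about the same, and the charge on N1 at the transition state of the hydrogen member, -0.33 e, and that at the transition state of the methyl member, -0.34 e, are about the same. At the urea-type carbon, the charge on C7 at the transition state of the hydrogen member, 0.46 e, and that at the transition state of the methyl member, 0.46 e, are about the same.

As to where the step ends, the calculation gives that the reaction energy in electronic energy between the minima at the two ends of the path at ωB97M-V/def2-TZVP//B3LYP-D3(BJ)/def2-SVP in the gas phase for the hydrogen member, 20.3 kcal/mol, is higher than that for the methyl member, 17.6 kcal/mol.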